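A: Take `C/[N:7]=[C:9](/[O:5][c:1]1ccccc1)C(OC)OC`. C9 carries the dimethoxymethyl group, a double bond to N7 and a single bond to O5. N7 bears a methyl group, and O5 bears the phenyl ring through C1. In `COC(OC)[C:9](=[O:5])[N:7](C)[c:1]1ccccc1` the phenyl ring sits on N7, and C9 carries a double bond to O5.

B: Which bonds change?

A: C1-N7 forms and C1-O5 breaks. In the same step O5-C9 rises to a double bond and C9-N7 drops to a single bond.

B: From the structures alone, what would one expect of the climb?

A: The forecaster pictured N7 attacking C1 from within the molecule, with O5 as the leaving group. It reasoned that this attack would disrupt the benzene ring. The forecaster argued that the unsubstituted ring would give little help at C1. The geometry should force N7 to approach C1 at a poor angle. The forecaster judged that the dimethoxymethyl group would slightly weaken the nitrogen lone pair. It concluded that the barrier would lie beyond the reach of ordinary temperatures.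

B: And the energy of the whole change?

A: The forecaster reasoned that the product would gain a strong carbonyl double bond with the nitrogen lone pair delocalized into it. It expected the lost conjugation between the phenyl ring and oxygen to offset part of that gain.

B: Then to the calculation. What are we counting?

A: Unless something else is named, an energy here is an electronic energy at ωB97M-V/def2-TZVP on geometries from B3LYP-D3(BJ)/def2-SVP in the gas phase, and a barrier is counted from the reactant at its lowest located minimum. On that footing the calculation arrives at a 41.6 kcal/mol barrier in electronic energy above the reactant at its lowest located minimum at ωB97M-V/def2-TZVP//B3LYP-D3(BJ)/def2-SVP in the gas phase. The blind forecast of 42.0 kcal/mol for the barrier in electronic energy above the reactant at its lowest located minimum at ωB97M-V/def2-TZVP//B3LYP-D3(BJ)/def2-SVP in the gas phase came out 0.4 kcal/mol too high, which counts as a hit.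

B: Does the path offer a second starting point?

A: Its reactant end does, and from there the calculation has a 41.0 kcal/mol barrier in electronic energy above the minimum at the reactant end of the path at ωB97M-V/def2-TZVP//B3LYP-D3(BJ)/def2-SVP in the gas phase.

B: What do other levels make of the same saddle point?

A: On the geometries optimised at B3LYP-D3(BJ)/def2-SVP, the saddle point's and those of the minima on both sides, the barrier in electronic energy above the reactant at its lowest located minimum in the gas phase comes to 41.1 kcal/mol at B3LYP-D3(BJ)/def2-SVP, 40.6 kcal/mol at B3LYP-D3(BJ)/def2-TZVP, 45.1 kcal/mol at M06-2X/6-31G(d), 41.1 kcal/mol at ωB97X-D/6-311+G(d,p) and 41.6 kcal/mol at ωB97M-V/def2-TZVP.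

B: And each of them against the level of the geometry?

A: Set against B3LYP-D3(BJ)/def2-SVP, B3LYP-D3(BJ)/def2-TZVP//B3LYP-D3(BJ)/def2-SVP moves the barrier, counted from the reactant at its lowest located minimum, by 0.5 kcal/mol, which counts as about the same, both in electronic energy in the gas phase. With the first of the other functionals, set against B3LYP-D3(BJ)/def2-SVP, M06-2X/6-31G(d)//B3LYP-D3(BJ)/def2-SVP raises the barrier, counted from the reactant at its lowest located minimum, by 4.0 kcal/mol, both in electronic energy in the gas phase. For the remaining one, set against B3LYP-D3(BJ)/def2-SVP, ωB97X-D/6-311+G(d,p)//B3LYP-D3(BJ)/def2-SVP moves the barrier, counted from the reactant at its lowest located minimum, by 0.0 kcal/mol, which counts as about the same, both in electronic energy in the gas phase.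

B: That leaves the two ends of the reaction.

A: Between them the calculation places a reaction energy of -19.7 kcal/mol in electronic energy between the separate, relaxed molecules of the two sides at ωB97M-V/def2-TZVP//B3LYP-D3(BJ)/def2-SVP in the gas phase. The blind forecast of -18.0 kcal/mol for the reaction energy in electronic energy between the separate, relaxed molecules of the two sides at ωB97M-V/def2-TZVP//B3LYP-D3(BJ)/def2-SVP in the gas phase came out 1.7 kcal/mol too high, which counts as a hit.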